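Look at the drawing with me: `N(C1CCCCC1)C(CN(c1ccccc1)C(c1[c:9]c(OC[CH:6]=[CH2:2])c(c(c1)O)O)=O)=O>>c1ccccc1N(CC(=O)NC1CCCCC1)C(=O)c1cc(O)c(c2[c:9]1[CH2:2][CH:6]CO2)O`. Start with the neighbours of the reacting atoms. C9 is a ring carbon that carries the unpaired electron. On one side it has the ring carbon bearing the amide carbonyl, and on the other side the ring carbon bearing the oxygen of the allyl group. That carbon's other neighbour on the ring carries a hydroxyl group, and the carbon beyond it carries a second one. From the oxygen, the allyl chain runs through a methylene group to C6 and then to the terminal methylene carbon C2, and C6 and C2 share the double bond.

As drawn, the step is an attack of an aryl radical on an allyl group that makes a six-membered ring.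

What has to change? C2-C9 forms. C2-C6 drops to a single bond, and in the product the unpaired electron sits on C6.

So what does the saddle point look like? How far apart are C2 and C9 there, and what has become of C2-C6? The optimised transition state has a C2-C9 length of 2.37 Å in the transition state, beside C2-C6 measuring 1.34 Å at the saddle point. Now compare the two sides. The reactant has a C2-C6 separation of 1.32 Å at the path's reactant end. The product has C2-C6 measuring 1.48 Å at the path's product end, beside C2-C9 of length 1.51 Å in the path's last minimum.

How high is the climb? For the energies, counting starts at the starting minimum, with gas-phase electronic energy. The source of both energies and geometries is OrbMol v2 (a neural network potential). The computation yields a barrier that comes to 6.1 kcal/mol. And where does the step finish? The computed balance of the step is a reaction energy that comes to -41.3 kcal/mol from start to end of the path. A single starting conformer stands behind the barrier. The potential stands in for ωB97M-V/def2-TZVPD.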